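Which bonds have to be made and which have to be broken in `C[C:6](=[O:7])[CH:4]=[C:1]=[O:10].CS[C:9]#[CH:8]>>CS[c:9]1[c:1](=[O:10])[cH:4][c:6](C)[o:7][cH:8]1`?

The step drawn here, read from left to right, is a [4+2] cycloaddition of an alpha-oxoketene with an alkyne to a 4H-pyran-4-one.

Two bonds have to be made: O7-C8 and C1-C9. None has to break outright, and every atom of both molecules is still present in the product. The remaining changes lie between atoms that stay bonded to each other.

What are the two molecules? In `C[C:6](=[O:7])[CH:4]=[C:1]=[O:10]`, C6 carries a methyl group and is doubly bonded to the ketone oxygen O7. C6 is also joined to C4, which bears one hydrogen. C4 is doubly bonded to C1, and C1 is doubly bonded to O10, which makes up the ketene unit. The two ends that react are O7 and C1, linked through C6 and C4. In `[CH:8]#[C:9]SC`, C8 and C9 are joined by a triple bond. C8 bears one hydrogen, and C9 bears a sulfur atom that carries a methyl group.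

Which end of the alkyne goes to which end of the other molecule? C8, the end with the hydrogen, bonds to O7. C9, the end with the sulfur, bonds to C1.

What becomes of the bonds already there? O7-C6 drops to a single bond. C6-C4 rises to a double bond. C4-C1 drops to a single bond. C8-C9 drops from a triple to a double bond. O10 is drawn doubly bonded to C1 on both sides of the arrow.

What is new in `CS[c:9]1[cH:8][o:7][c:6](C)[cH:4][c:1]1=[O:10]`? The two new bonds close a six-membered ring with one oxygen in it, O7, which now joins C6 and C8. C1 is now the ketone carbon of that ring.

Gas phase, electronic energies, barriers from the separated molecules; the geometries come from B3LYP-D3(BJ)/def2-SVP. From M06-2X/def2-TZVP to ωB97M-V/def2-TZVP this step's barrier goes from 24.6 kcal/mol to 23.1 kcal/mol: by -1.5 kcal/mol. Over 127 steps of the class, computed alike, that change has a median of -1.0 kcal/mol; its middle eight tenths run from -1.6 kcal/mol to -0.3 kcal/mol: this step lies inside that span. The barrier at M06-2X/def2-TZVP with the class's median added came within 0.7 kcal/mol of the barrier at ωB97M-V/def2-TZVP in eight of ten or more of these steps: allow for as much on a next step of the class. This step's own sum, 23.6 kcal/mol, misses its barrier at ωB97M-V/def2-TZVP by 0.5 kcal/mol: within the allowance; taken as it is, the barrier at M06-2X/def2-TZVP misses that at ωB97M-V/def2-TZVP by 1.5 kcal/mol; this step is itself among the 127 steps counted.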